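On seeing the structures, the forecaster thought of a cycloaddition in which a three-atom unit closes onto a triple bond. What is there to read off the drawing before any reasoning starts? Partner A is `[CH2:7]=[N+:6](C)[N-:8]C(C)=O`, which bears N6, C7 and N8, and partner B is `C[C:2]#[C:5]OC`, which bears C2 and C5. The whole change, with labels, is `CC(=O)[N-:8][N+:6](C)=[CH2:7].CO[C:5]#[C:2]C>>CO[C:5]1=[C:2](C)[CH2:7][N:6](C)[N:8]1C(C)=O`. In partner A the formally positive N6 stands between the methylene carbon C7 and the formally negative N8, and N8 carries an acetyl group. In partner B the carbon C5 carries a methoxy group and C2 carries a methyl group. The drawn product `COC1=C(C)CN(C)N1C(C)=O` holds a five-membered ring, with the methoxy group on the ring carbon next to the acylated nitrogen.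

Which ends should attract each other? The forecaster reasoned that the acetyl group would spread the negative charge of N8 into its carbonyl, so that C7 would be the electrophilic site of partner A. The forecaster argued that the methoxy group would push electron density onto C2, and that C5 would be left somewhat positive beside its oxygen. From this pairing it expected C7 and C2 to be close at the saddle point. The N8 to C5 contact, it guessed, would still be long there. How high should the climb be? The forecaster thought that bending the linear alkyne would cost something, but it expected the match of the two partners to keep the barrier in the middle of the usual range. Where on the path should the saddle point lie? The forecaster judged that the new bonds would still be longer than single bonds and that C7 would be only partly pyramidal, so it guessed a central transition state.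

What must be known to test this? The distances come to mind at once. In the optimised saddle point one finds C7-C2 at 2.18 Å at the transition state. The forecast of 2.15 Å for C7-C2 came out 0.03 Å too short, which counts as a hit. For scale, the finished ring has C7-C2 at 1.51 Å at the product end of the path. The other contact appears as N8-C5 at 2.50 Å at the transition state. On this distance, the forecast of 2.50 Å for N8-C5 came out exactly right, which counts as a hit. At the end of the path this bond stands as N8-C5 at 1.42 Å at the product end of the path.

Which way does charge move between the partners? The frontier orbitals speak to that question: the gap from the HOMO of partner A to the LUMO of partner B at B3LYP-D3(BJ)/def2-SVP, 7.5 eV, is larger than the gap from the HOMO of partner B to the LUMO of partner A at B3LYP-D3(BJ)/def2-SVP, 4.4 eV. A convention is needed before charges are counted: the charges are IAO charges and the bond orders are of Wiberg's kind, in the IAO basis, at B3LYP-D3(BJ)/def2-SVP. By that count, partner B has given up 0.08 e of charge at the transition state.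

How high is the barrier, and how does the answer depend on the functional? A convention comes before any energy: unless something else is named, an energy here is an electronic energy at ωB97M-V/def2-TZVP on geometries from B3LYP-D3(BJ)/def2-SVP in the gas phase, and a barrier is counted from the complex of the two partners. With the geometry fixed, keeping the structures of the saddle point and of the minima on both sides as B3LYP-D3(BJ)/def2-SVP gave them, the barrier in electronic energy above the complex of the two partners in the gas phase is 11.1 kcal/mol at B3LYP-D3(BJ)/def2-SVP, 13.3 kcal/mol at B3LYP/6-31G(d), 11.4 kcal/mol at PBE0-D3(BJ)/def2-TZVP, 14.6 kcal/mol at ωB97X-D/6-311+G(d,p) and 14.2 kcal/mol at ωB97M-V/def2-TZVP. As to the height, the blind forecast of 17.0 kcal/mol for the barrier in electronic energy above the complex of the two partners at ωB97M-V/def2-TZVP//B3LYP-D3(BJ)/def2-SVP in the gas phase came out 2.8 kcal/mol too high. Does a surrounding medium alter the climb? In the polar case, going from the gas phase to the SMD (solvation model based on density) continuum model of acetonitrile at B3LYP-D3(BJ)/def2-SVP, in electronic energy, moves the barrier, counted from the complex of the two partners, by 0.3 kcal/mol, which counts as about the same. What lies beyond the saddle point is a -63.7 kcal/mol reaction energy in electronic energy between the minima at the two ends of the path at ωB97M-V/def2-TZVP//B3LYP-D3(BJ)/def2-SVP in the gas phase.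

How far have the bonds come at the top? A distance alone does not say it, and bond orders are the quantity to ask for. For the carbon-carbon contact, C7-C2 has made 31% of its change in bond order at the transition state. For the nitrogen-carbon contact, N8-C5 has made 16% of its change in bond order. Over the pair, the two forming bonds have made 24% of their change in bond order on average. The old multiple bonds of the two partners can be questioned as well, and the calculation shows C7-N6 with a bond order of 1.45 and C2-C5 with a bond order of 2.37. Is there any pause along the way? In the computed path, along the path the bonds change in one stage. That leaves the place of the saddle point on the path: the blind forecast that the transition state would be central does not hold: the saddle point is early.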